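`[H]/[N:2]=[C:4](/C[CH2:8][CH:5]=O)OC`

C8-C4 and C5-N2 have to be made and C8-C5 has to be broken in `[H]/[N:2]=[C:4](/C[CH2:8][CH:5]=O)OC>>CO[C:4]1([NH:2][CH:5]=O)C[CH2:8]1`: what is the barrier of this step in each of two kinds of calculation, how does the step stand among its class, and what does that say for a next step of the class? The steps of one class all share one pattern of changing bonds between the same elements; in this step a carbon-carbon bond forms, a carbon-nitrogen bond forms, a carbon-carbon bond breaks and a carbon-nitrogen double bond becomes a single bond; the members are steps that start from one molecule, taken from a public data set and computed anew. The sorting looks at the changing bonds and at which of them share an atom, at nothing beyond in the molecule; the members hold up to 10 non-hydrogen atoms.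

The reactant is a methyl imidate whose chain ends in an aldehyde. C4 is the imidate carbon: it carries the methoxy group, is double-bonded to N2 and starts the chain. N2 bears one hydrogen. From C4 the chain runs through an unlabelled methylene to C8, a second methylene, and C8 is bonded to C5, the aldehyde carbon, which bears its oxygen and one hydrogen. At the saddle point the reacting atoms C4, N2, C5 and C8 form a ring of four atoms. In the step, C8-C5 breaks and C5 forms its new bond to N2. C8 forms its new bond to C4, and C4-N2 drops to a single bond. New in the product is a cyclopropane ring made of C4, the unlabelled methylene and C8. C4 now bears the methoxy group and N2 beside its two ring bonds, and N2 bears its hydrogen and C5 as a formyl group, in a formamide.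

The geometries come from B3LYP-D3(BJ)/def2-SVP; the barriers, electronic energies in the gas phase, count from the minimum at the reactant end of the path. The barrier of this step: 66.4 kcal/mol at B3LYP-D3(BJ)/def2-SVP; 69.6 kcal/mol at ωB97M-V/def2-TZVP; the move, +3.2 kcal/mol. The 101 steps of its class computed alike show -0.3 kcal/mol in the median for that change, eight of ten between -3.8 kcal/mol and +4.2 kcal/mol: this step lies inside that span. A small median move, -0.3 kcal/mol: the allowance is what to mind; for a next step of this class computed alike, add the class's median to its barrier at B3LYP-D3(BJ)/def2-SVP and allow 4.5 kcal/mol either way for the barrier at ωB97M-V/def2-TZVP: of the steps counted, eight of ten or more bear that out. With nothing added this step's barriers at B3LYP-D3(BJ)/def2-SVP and at ωB97M-V/def2-TZVP lie 3.2 kcal/mol apart; once the median is added the distance is 3.5 kcal/mol (the sum: 66.1 kcal/mol): within the allowance; on this step the median added makes the miss larger, not smaller. This step is itself among the 101 steps counted.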